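What can be said before any number is in hand? The step as drawn is `C[Si](C)(C)[C:6]1=[CH:9][C@H:5](C)[C:3](=O)[O:2][CH2:8]1>>C[Si](C)(C)[C:6](/[CH:9]=[CH:5]/C)=[CH2:8].O=[C:3]=[O:2]`. Start with what sits around the reacting atoms. The reactant, `C[C@H:5]1[CH:9]=[C:6]([Si](C)(C)C)[CH2:8][O:2][C:3]1=O`, is a six-membered ring that holds one ring oxygen and an ester group. C6 carries the trimethylsilyl group and is joined by a double bond to C9, which bears one hydrogen. C5 carries a methyl group and one hydrogen, and it is a stereocentre as drawn. C3 is the carbonyl carbon of the ester group, bonded to C5 and to the ring oxygen O2. C8 is a methylene group between O2 and C6.

Which bonds must change? Comparing the two sides, C5-C3 and C8-O2 break. C5-C9 rises to a double bond, C6-C8 rises to a double bond and O2-C3 rises to a double bond, while C9-C6 drops to a single bond. The right-hand side shows two molecules, the diene `[CH2:8]=[C:6](/[CH:9]=[CH:5]/C)[Si](C)(C)C` and carbon dioxide, `O=[C:3]=[O:2]`. C5, with its methyl group, becomes one end of the diene, and C8 becomes the methylene end. The silyl group stays on C6. O2 and C3 leave in the carbon dioxide. What the drawing leaves open is the cost, the sequence and the number of events.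

As drawn, from left to right, this step is a retro-hetero-Diels-Alder loss of carbon dioxide from a 3,6-dihydro-2-pyranone to a diene.

From the structures alone one would expect a single transition state, with both ring bonds lengthening in the same event and no intermediate. The forecaster reasoned that the climb would be demanding because two strong bonds would have to stretch at once and the fragments would gain little in electronic energy. The forecaster guessed a definite height for that climb. The forecaster concluded that the transition state would be late with both breaking bonds already stretched. The forecaster judged C8-O2 to be the more polar and the weaker of the two breaking bonds. It reasoned that carboxylate-like character on O2 would assist the loosening of that bond and that positive charge could spread from C8 over the silyl-bearing framework. The methyl group on C5 was thought to give only mild help to the cleavage of C5-C3. The forecaster concluded that C8-O2 would run ahead of C5-C3 within a single-stage process.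

Each of these points needs its own number, and each number needs a convention. For the energies, barriers are counted from the minimum at the reactant end of the path; unless something else is named they are given in electronic energy, in the gas phase, at B3LYP-D3(BJ)/def2-SVP. For the bonds, charges are IAO charges and bond orders are Wiberg bond orders in the IAO basis.

How long are C5-C3 and C8-O2 near the start of the stretch that matters, and how high does the energy stand there? 1% into the stretch of the path in which the bonds change, the electronic energy at B3LYP-D3(BJ)/def2-SVP in the gas phase stands at 10.8 kcal/mol above the minimum at the reactant end of the path; C5-C3 is 1.54 Å long (bond order 0.92), C8-O2 is 1.59 Å long (0.85).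

Where along the path is the summit? The transition state lies at 51% of the stretch of the path in which the bonds change. On the location of the saddle point, the blind forecast that the transition state would be late does not hold: judged by how far the bond changes have come, the transition state is central.

How high is that summit? The calculation finds a 39.0 kcal/mol barrier in electronic energy above the minimum at the reactant end of the path at B3LYP-D3(BJ)/def2-SVP in the gas phase. Beside it stands a 44.9 kcal/mol barrier in electronic energy above the minimum at the reactant end of the path at ωB97M-V/def2-TZVP//B3LYP-D3(BJ)/def2-SVP in the gas phase. On the height, the blind forecast of 42.0 kcal/mol for the barrier in electronic energy above the minimum at the reactant end of the path at B3LYP-D3(BJ)/def2-SVP in the gas phase lies 3.0 kcal/mol over the calculated value.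

Do the two breaking bonds change together or one after the other? C8-O2 reaches half of its change at 40% of the stretch of the path in which the bonds change, and C5-C3 reaches half of its change at 56% of that stretch. C8-O2 is further along than C5-C3 at the transition state. The sequence: the blind forecast that C8-O2 would change before C5-C3 along the path holds: along the path C8-O2 changes before C5-C3.

Does anything interrupt the path between the two ends? The forecast that the path would run in one stage holds: the path has a single stage.

Past the saddle point the bonds to look at are the same two: how much of C5-C3 and C8-O2 is left? 76% into the stretch of the path in which the bonds change, the electronic energy at B3LYP-D3(BJ)/def2-SVP in the gas phase stands at 29.6 kcal/mol above the minimum at the reactant end of the path; C5-C3 is 2.12 Å long (bond order 0.22), C8-O2 is 2.31 Å long (0.08).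

The point at 76% of that stretch is not the path's end: its energy stands 29.3 kcal/mol above the minimum at the product end of the path. For the step as a whole the calculation gives a reaction energy of 0.3 kcal/mol in electronic energy between the minima at the two ends of the path at B3LYP-D3(BJ)/def2-SVP in the gas phase.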